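The structures as drawn open the case: `[CH:6]#[N+:7][O-:9].c1coc([C:4]#[N:1])n1>>c1coc(-[c:4]2[o:9][n:7][cH:6][n:1]2)n1`. As drawn, from left to right, this step is a 1,3-dipolar cycloaddition of a nitrile oxide to a nitrile. In the nitrile oxide `[CH:6]#[N+:7][O-:9]`, C6 carries one hydrogen and is triple-bonded to N7, which bears the formal positive charge; O9, bonded to N7, bears the formal negative charge. In the nitrile `[N:1]#[C:4]c1ncco1`, the cyano carbon C4 is attached to a five-membered oxazole ring, at the ring carbon that stands between the ring oxygen and the ring nitrogen, and N1 is the terminal atom of the cyano group. Two bonds form: C6-N1 joins the carbon of the nitrile oxide to the cyano nitrogen, and O9-C4 joins its oxygen to the cyano carbon. The product `c1coc(-[c:4]2[n:1][cH:6][n:7][o:9]2)n1` holds a new five-membered ring of C4, O9, N7, C6 and N1, in which the formal charges are gone and C6-N7 and N1-C4 are no longer drawn as triple bonds; C6 bears its hydrogen, and C4 bears the oxazole ring. On geometries from B3LYP-D3(BJ)/def2-SVP throughout: electronic energies in the gas phase, with barriers from the separated molecules. 18.5 kcal/mol at M06-2X/def2-TZVP, 15.9 kcal/mol at ωB97M-V/def2-TZVP: this step's barrier moves by -2.6 kcal/mol between the two. Its class, 66 steps computed alike, has a median of -2.9 kcal/mol for that change, with eight of ten from -3.3 kcal/mol to -2.3 kcal/mol: this step lies inside that span. The barrier at ωB97M-V/def2-TZVP of a next step computed alike is estimated by its barrier at M06-2X/def2-TZVP with the class's median added, give or take 0.6 kcal/mol: of the steps counted, eight of ten or more bear that out. Taken as it is, this step's barrier at M06-2X/def2-TZVP misses the one at ωB97M-V/def2-TZVP by 2.6 kcal/mol; adding the median gives 15.6 kcal/mol and leaves 0.3 kcal/mol: within the allowance. The 66 steps counted include this step.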